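The question is what number the barrier of this step really is, and how that number moves with the kind of energy and the level of theory.

In `O=Cc1ccc([C:1]#[N+:2][S-:5])cc1`, C1 carries a benzene ring with a formyl group at the opposite ring position, N2 bears a positive formal charge and S5 a negative one. In `Br[C:3]#[CH:9]`, C3 bears bromine and C9 bears hydrogen. The whole step is drawn as `O=Cc1ccc([C:1]#[N+:2][S-:5])cc1.Br[C:3]#[CH:9]>>O=Cc1ccc(-[c:1]2[n:2][s:5][c:3](Br)[cH:9]2)cc1`. C1-C9 and S5-C3 are the two bonds that form, and the product holds a five-membered ring.

The step drawn here, read from left to right, is a 1,3-dipolar cycloaddition of a nitrile sulfide to an alkyne.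

The forecaster reasoned that the weak nitrogen-sulfur bond and the soft lone pair on sulfur would keep the cost of reorganization small. It reasoned that the formyl group should trim the barrier, and that bromine should polarise the alkyne. The transition state should be early. The forecaster expected the step to release energy, since two pi bonds would be traded for two sigma bonds and the fragile nitrile sulfide linkage would give way to the new ring.

To put numbers on this, energies are given in electronic energy at ωB97M-V/def2-TZVP//B3LYP-D3(BJ)/def2-SVP in the gas phase, unless something else is named, and a barrier is counted from the separated molecules. The calculation yields a barrier in electronic energy above the separated molecules at ωB97M-V/def2-TZVP//B3LYP-D3(BJ)/def2-SVP in the gas phase that comes to 11.8 kcal/mol. For the height of the saddle point, the blind forecast of 10.0 kcal/mol for the barrier in electronic energy above the separated molecules at ωB97M-V/def2-TZVP//B3LYP-D3(BJ)/def2-SVP in the gas phase came out 1.8 kcal/mol too low, which counts as a hit.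

Zero-point energy is the vibrational energy that a molecule keeps even in its lowest state. Counting that term brings a barrier in electronic energy with zero-point energy above the separated molecules at ωB97M-V/def2-TZVP//B3LYP-D3(BJ)/def2-SVP in the gas phase that comes to 12.1 kcal/mol. Enthalpy supplies a barrier in enthalpy above the separated molecules at ωB97M-V/def2-TZVP//B3LYP-D3(BJ)/def2-SVP in the gas phase that comes to 11.8 kcal/mol. Free energy comes next, with a barrier in free energy (harmonic, 1 atm) above the separated molecules at ωB97M-V/def2-TZVP//B3LYP-D3(BJ)/def2-SVP in the gas phase that comes to 22.6 kcal/mol. The treatment of the low modes is the next choice, and it brings a barrier in free energy (low modes after Grimme, 1 atm) above the separated molecules at ωB97M-V/def2-TZVP//B3LYP-D3(BJ)/def2-SVP in the gas phase that comes to 23.5 kcal/mol. The standard state is the last choice. The harmonic treatment then has a barrier in free energy (harmonic, 1 M) above the separated molecules at ωB97M-V/def2-TZVP//B3LYP-D3(BJ)/def2-SVP in the gas phase that comes to 20.8 kcal/mol. With the low modes handled after Grimme, the same change of standard state brings a barrier in free energy (low modes after Grimme, 1 M) above the separated molecules at ωB97M-V/def2-TZVP//B3LYP-D3(BJ)/def2-SVP in the gas phase that comes to 21.6 kcal/mol.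

The geometries can stay as they are while the level changes: the barrier in electronic energy above the separated molecules in the gas phase, always with the saddle point and the minima on both sides as optimised at B3LYP-D3(BJ)/def2-SVP, comes to 8.1 kcal/mol at B3LYP-D3(BJ)/def2-SVP, 8.0 kcal/mol at B3LYP-D3(BJ)/6-31G(d), 7.9 kcal/mol at PBE0-D3(BJ)/def2-SVP, 12.0 kcal/mol at ωB97X-D/def2-SVP and 11.8 kcal/mol at ωB97M-V/def2-TZVP. Taken against the geometry's own level, in electronic energy in the gas phase, the change from B3LYP-D3(BJ)/def2-SVP to B3LYP-D3(BJ)/6-31G(d)//B3LYP-D3(BJ)/def2-SVP moves the barrier, counted from the separated molecules, by 0.1 kcal/mol, which counts as about the same. Likewise, in electronic energy in the gas phase, the change from B3LYP-D3(BJ)/def2-SVP to PBE0-D3(BJ)/def2-SVP//B3LYP-D3(BJ)/def2-SVP moves the barrier, counted from the separated molecules, by 0.2 kcal/mol, which counts as about the same. Finally, in electronic energy in the gas phase, the change from B3LYP-D3(BJ)/def2-SVP to ωB97X-D/def2-SVP//B3LYP-D3(BJ)/def2-SVP raises the barrier, counted from the separated molecules, by 3.9 kcal/mol.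

What remains is where the step leads. The path ends with a -79.3 kcal/mol reaction energy in electronic energy between the minima at the two ends of the path at B3LYP-D3(BJ)/def2-SVP in the gas phase. The calculation has a -87.5 kcal/mol reaction energy in electronic energy between the minima at the two ends of the path at ωB97M-V/def2-TZVP//B3LYP-D3(BJ)/def2-SVP in the gas phase. The two sides show a -91.9 kcal/mol reaction energy in electronic energy between the separate, relaxed molecules of the two sides at ωB97M-V/def2-TZVP//B3LYP-D3(BJ)/def2-SVP in the gas phase. The blind forecast of -78.0 kcal/mol for the reaction energy in electronic energy between the separate, relaxed molecules of the two sides at ωB97M-V/def2-TZVP//B3LYP-D3(BJ)/def2-SVP in the gas phase came out 13.9 kcal/mol too high.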